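`C=C([CH:8]=[C:6]=[CH2:9])[NH:7]C`

The bonds to be made and changed at N7, C6, C8 and C9 are those drawn in `C=C([CH:8]=[C:6]=[CH2:9])[NH:7]C>>C=C1[CH-:8][C:6](=[CH2:9])[NH+:7]1C`. Sorted by what happens to the bonds, this step stands with steps that start from one molecule, from a public data set, recomputed alike, in which likewise a carbon-nitrogen bond forms and a carbon-carbon double bond becomes a single bond. For the class it counts which bonds change and which of them share an atom, nothing else in the molecule; no member has more than 10 non-hydrogen atoms. The reactant is one open-chain molecule with an allene unit at its end. C6 is the central carbon of that unit, double-bonded to C8 and to C9, and C9 is a terminal methylene carbon with two hydrogens. C8 carries one hydrogen and is singly bonded to an unlabelled carbon. That unlabelled carbon bears a terminal methylene group through a double bond and is singly bonded to N7. N7 is a neutral secondary amine nitrogen with one hydrogen and a methyl group. Two atoms, the unlabelled carbon and C8, lie between N7 and C6 along the chain. N7-C6 forms in this step, and C6-C8 drops to a single bond. The product holds a new four-membered ring of three carbons and one nitrogen. In that ring N7 bears a positive formal charge, its hydrogen and its methyl group; C8 bears a negative formal charge and its one hydrogen; C6 bears an exocyclic double bond to C9. Barriers from the minimum at the reactant end of the path, in electronic energy, in the gas phase, on geometries optimised at B3LYP-D3(BJ)/def2-SVP. The barrier of this step: 45.1 kcal/mol at M06-2X/def2-TZVP; 43.9 kcal/mol at ωB97M-V/def2-TZVP; the move, -1.2 kcal/mol. That move has a median of -1.2 kcal/mol in its class (96 steps computed alike) and runs from -2.0 kcal/mol to 0.0 kcal/mol in eight of ten: this step lies inside that span. For a next step of this class computed alike, add the class's median to its barrier at M06-2X/def2-TZVP and allow 1.2 kcal/mol either way for the barrier at ωB97M-V/def2-TZVP: eight of ten or more of the counted steps lay inside. This step itself: 45.1 kcal/mol at M06-2X/def2-TZVP against 43.9 kcal/mol at ωB97M-V/def2-TZVP, 1.2 kcal/mol apart; with the median added 43.9 kcal/mol, 0.0 kcal/mol apart: within the allowance. This step is one of the 96 steps counted.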